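Notes to self, so that I can pick this up again cold. Start from the drawing: `CO[C:4]#[CH:8].C[S:1][OH:6]>>CO/[CH:4]=[CH:8]/[S@:1](C)=[O:6]`. On the alkyne side, a methoxy group sits on C4, and C8 is the terminal carbon with its own hydrogen. On the other side, a methyl group sits on S1, S1 is bonded to O6, and O6 carries H6. The step drawn here, read from left to right, is a syn addition of a sulfenic acid to an alkyne over five centres, giving the vinyl sulfoxide.

Now the bookkeeping. Two bonds form, C4-H6 and C8-S1, and one breaks, O6-H6. The sulfur ends up on the terminal carbon, and the acidic hydrogen ends up on the carbon that keeps the methoxy group. C4-C8 is drawn triple on the left and double on the right, and S1-O6 goes from single to double.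

The saddle point and the minima on both sides were optimised at B3LYP-D3(BJ)/def2-SVP, and every other level here is a single point on those geometries. What I want from this step: how high is the barrier at the geometry's own level, what do the other levels give for this one saddle point, and how far apart do those numbers lie?

Barriers are counted from the separated molecules; unless something else is named they are given in electronic energy, in the gas phase, at B3LYP-D3(BJ)/def2-SVP. My reference figure for the step is a barrier of 9.1 kcal/mol above the separated molecules, in electronic energy at B3LYP-D3(BJ)/def2-SVP in the gas phase. The next single point on these structures gives a barrier of 9.3 kcal/mol above the separated molecules, in electronic energy at B3LYP-D3(BJ)/6-31G(d)//B3LYP-D3(BJ)/def2-SVP in the gas phase. The remaining single point comes out at a barrier of 14.5 kcal/mol above the separated molecules, in electronic energy at M06-2X/6-31G(d)//B3LYP-D3(BJ)/def2-SVP in the gas phase.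

Then the other end of the step: what does the vinyl sulfoxide lie at, counted against the two starting molecules? The reference entry here is a reaction energy of -36.0 kcal/mol between the separate, relaxed molecules of the two sides, in electronic energy at B3LYP-D3(BJ)/def2-SVP in the gas phase. Taking the levels in the same order, next comes a reaction energy of -41.8 kcal/mol between the separate, relaxed molecules of the two sides, in electronic energy at B3LYP-D3(BJ)/6-31G(d)//B3LYP-D3(BJ)/def2-SVP in the gas phase. The remaining entry is a reaction energy of -36.9 kcal/mol between the separate, relaxed molecules of the two sides, in electronic energy at M06-2X/6-31G(d)//B3LYP-D3(BJ)/def2-SVP in the gas phase.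

Back to the barrier, and to the distance of each single point from the reference, in that same order. Set against B3LYP-D3(BJ)/def2-SVP, B3LYP-D3(BJ)/6-31G(d)//B3LYP-D3(BJ)/def2-SVP moves the barrier, counted from the separated molecules, by 0.2 kcal/mol, which counts as about the same, both in electronic energy in the gas phase. For the remaining level, set against B3LYP-D3(BJ)/def2-SVP, M06-2X/6-31G(d)//B3LYP-D3(BJ)/def2-SVP raises the barrier, counted from the separated molecules, by 5.4 kcal/mol, both in electronic energy in the gas phase.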